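`CC(=O)/[CH:8]=[N+:9](/C)[CH2-:2].O=[N+]([O-])[CH:4]=[CH2:3]`

An acetyl group sits on C8 and a methyl group on N9 in one molecule, and a nitro group sits on C4 in the other: `CC(=O)/[CH:8]=[N+:9](/C)[CH2-:2].O=[N+]([O-])[CH:4]=[CH2:3]>>CC(=O)[C@@H:8]1[N:9](C)[CH2:2][C@@H:4]([N+](=O)[O-])[CH2:3]1`. The step drawn here, read from left to right, is a 1,3-dipolar cycloaddition of an azomethine ylide to an alkene. The ylide is an open chain of three atoms, C8, N9 and C2. C8 carries the acetyl group and one hydrogen and is drawn doubly bonded to N9, which carries the positive charge and the methyl group. C2 is a methylene end with the negative charge, singly bonded to N9. The alkene is nitroethene: C4 carries the nitro group and one hydrogen, and C3 is its methylene end, doubly bonded to C4. The product is a single molecule with a saturated five-membered ring of four carbons and one nitrogen, in the sequence C8, N9, C2, C4, C3. Two bonds are new on the product side: C8-C3 joins the acetyl-bearing carbon to the methylene end of the alkene, and C2-C4 joins the ylide's methylene end to the nitro-bearing carbon. No atom leaves either molecule. C3-C4 drops to a single bond, and the carbon-nitrogen double bond of the ylide is drawn single in the ring. N9 bears no formal charge in the product, and C2 bears none. C8 and C4 are stereocentres in the product, each drawn with a defined configuration. Both levels are run on one set of geometries, from B3LYP-D3(BJ)/def2-SVP; the comparison is of electronic energies in the gas phase; reaction energies are differences between the separate, relaxed molecules of the two sides. This step's reaction energy is -53.3 kcal/mol at B3LYP-D3(BJ)/def2-SVP and -58.9 kcal/mol at ωB97M-V/def2-TZVP; the shift is -5.6 kcal/mol. Within the class, over 449 counted steps, the shift has its median at -6.9 kcal/mol; -8.5 kcal/mol to -5.0 kcal/mol holds eight of ten; among those counted, this step lies inside that span. As to a further step of the class, the class's rule gives that step's reaction energy at ωB97M-V/def2-TZVP as the one at B3LYP-D3(BJ)/def2-SVP less 6.9 kcal/mol, allowing 1.9 kcal/mol, that span's farthest reach from its median; it is the shift's spread that the margin measures: how near either level comes to the true value is another matter. This step by the rule: -53.3 kcal/mol less 6.9 kcal/mol comes to -60.2 kcal/mol; the calculation at ωB97M-V/def2-TZVP has -58.9 kcal/mol; the difference, 1.3 kcal/mol, is inside the margin.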